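`CN(C)C(=O)[CH2:3][C:6](=O)[N-:9][N+:4](C)(C)C`

The bonds to be made and broken are named C3-N9, C3-C6 and N9-N4 in the reaction `CN(C)C(=O)[CH2:3][C:6](=O)[N-:9][N+:4](C)(C)C>>CN(C)C(=O)[CH2:3][N:9]=[C:6]=O.C[N:4](C)C`.

The step drawn here, read from left to right, is a Curtius-type rearrangement of an N-acyl aminimide, the carbon group passing from the acyl carbon to nitrogen as the tertiary amine leaves.

The reactant is one molecule, neutral overall, with formal charges on two adjacent nitrogen atoms: N9 carries the negative charge and N4 the positive one. N4 bears three methyl groups besides its bond to N9, and N9 has two neighbours, N4 and C6. C6 is an acyl carbon, double-bonded to oxygen and joined to N9 and C3. C3 is a methylene carbon with two hydrogens, and its remaining bond goes to the carbonyl carbon of a dimethylamide group. In the step, C3-C6 and N9-N4 break, C3-N9 forms and C6-N9 rises to a double bond. Two neutral molecules result. One is the isocyanate `CN(C)C(=O)[CH2:3][N:9]=[C:6]=O`, where C3 now bears N9 and C6 bears just N9 and its oxygen. The other is trimethylamine `C[N:4](C)C`, with N4 uncharged.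

In the steps of this class one molecule passes through the saddle point; either barrier is a height above the reactant at its lowest located minimum; energies, harmonic frequencies and geometries are from B3LYP-D3(BJ)/def2-SVP, gas phase. To the electronic barrier is added the change in zero-point energy, the energy that a molecule's vibrations keep even at absolute zero. -4.2 kcal/mol: that is the correction of this step, whose barrier is 35.0 kcal/mol in electronic energy and 30.8 kcal/mol with zero-point energy. With 33 of the class's steps counted the median correction is -4.0 kcal/mol; four in five range from -4.2 kcal/mol to -3.9 kcal/mol; the step told here lies at the lower end of that range. An estimate for a further step of the class: its electronic barrier with 4.0 kcal/mol taken off, give or take 0.2 kcal/mol; at least four counted steps in five bear that out. Applied here the rule yields 31.0 kcal/mol, the calculation 30.8 kcal/mol; that leaves 0.2 kcal/mol, which is inside the margin.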